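`C=CC[N+:5](=[CH2:9])[O-:1].CO[C:3](C)=[CH2:7]>>C=CC[N:5]1[CH2:9][C@@:3](C)(OC)[CH2:7][O:1]1`

`C=CC[N+:5](=[CH2:9])[O-:1].C[C:3](C(F)(F)F)=[CH2:7]>>C=CC[N:5]1[CH2:9][C@:3](C)(C(F)(F)F)[CH2:7][O:1]1`

As drawn, from left to right, either reaction is a 1,3-dipolar cycloaddition of a nitrone to an alkene.

What stays the same in the methoxy member and the trifluoromethyl member is the nitrone, the methyl on the alkene and the way the atoms join. The nitrone has an allyl chain on N5, a methylene end C9 double-bonded to N5, and O1 on N5, with a formal plus charge on N5 and a formal minus charge on O1. The alkene partner has a methylene end C7 double-bonded to C3, and C3 carries a methyl group and one further group. Two bonds form: C9-C3 and O1-C7. The C9-N5 double bond drops to a single bond, and the C3-C7 double bond drops to a single bond; as drawn, no bond is lost outright. The allyl chain takes no part in the drawn change and keeps its double bond. The one group that is changed sits on C3, an atom that gains a bond: the methoxy member has a methoxy group there, joined through its oxygen, and the trifluoromethyl member has a trifluoromethyl group, joined through its carbon. Each product is a saturated five-membered ring of O1, N5, C9, C3 and C7, with no formal charges. In it, N5 still holds the allyl chain, and C3 holds the methyl group and the changed group.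

No lower barrier is named where the two lie within 1.0 kcal/mol; the level and the medium stay the same throughout: B3LYP-D3(BJ)/def2-SVP, in the gas phase; a barrier means, for both members, the height above the separated molecules; each structure is optimised at B3LYP-D3(BJ)/def2-SVP, and the harmonic frequencies are computed on it at the same level; a zero-point-corrected energy holds the electronic energy and the zero-point energy of the harmonic vibrations. The members are compared by their endo transition states, and the exo ones are left out. Endo and exo go by the alkene's methyl group here, and not by its trifluoromethyl or ether group. In electronic energy the calculation gives 16.2 kcal/mol for the methoxy member and 7.0 kcal/mol for the trifluoromethyl member: the trifluoromethyl member has the lower barrier, by 9.2 kcal/mol. For the methoxy member the barrier in the zero-point-corrected energy is 17.5 kcal/mol, for the trifluoromethyl member it is 8.6 kcal/mol; the gap is 8.9 kcal/mol, and the lower barrier is the trifluoromethyl member's. Going from electronic energy to the zero-point-corrected energy, the barrier of the methoxy member moves by +1.3 kcal/mol, that of the trifluoromethyl member by +1.6 kcal/mol; the gap between the two, counted as the trifluoromethyl member's barrier less the methoxy member's, changes from -9.2 kcal/mol to -8.9 kcal/mol, by 0.3 kcal/mol. Across 161 counted pairs of 208 reactions in this class, a barrier's move has a median size of 1.6 kcal/mol, a gap's move one of 0.2 kcal/mol, and eight of ten gaps move by no more than 0.4 kcal/mol; among the 97 pairs with a called gap in electronic energy the order is the same in the zero-point-corrected energy for 88, the other way round for none and too close to call for 9; this pair is among those counted. Should a further pair of this class come up, the gap in electronic energy carries over to the zero-point-corrected energy as it is, within 0.4 kcal/mol in eight cases of ten; a single barrier is another matter: its median move, 1.6 kcal/mol, is at least twice the gap's, 0.2 kcal/mol; how true the harmonic treatment is lies outside these numbers. The gap of this pair moves by 0.3 kcal/mol, which lies within the 0.4 kcal/mol that covers eight cases of ten; the order of the two holds, with the trifluoromethyl member the lower in electronic energy as in the zero-point-corrected energy.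

How often such an estimate holds was counted on some computed cases of the class; for further cases it may hold less often.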